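In `CC[C:4]([C:5](C)=[CH2:7])=[CH2:3]`, C4 carries an ethyl group and C5 a methyl group, while C3 and C7 are the methylene ends of the two double bonds. In `FC(F)C[CH:9]=[O:2]`, C9 is the aldehyde carbon, doubly bonded to O2; the carbon next to C9 is a methylene group, and the carbon beyond it bears two fluorine atoms. The step joins the two molecules: `CC[C:4]([C:5](C)=[CH2:7])=[CH2:3].FC(F)C[CH:9]=[O:2]>>CC[C:4]1=[C:5](C)[CH2:7][C@H:9](CC(F)F)[O:2][CH2:3]1`. As drawn, from left to right, this step is a hetero-Diels-Alder reaction of a diene with a heterodienophile. Two bonds form, C7-C9 and C3-O2, and the product holds a ring of six atoms: C3, C4, C5, C7, C9 and O2. C4-C3, C7-C5 and C9-O2 each drop to a single bond, and C5-C4 rises to a double bond.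

The saddle point and the minima on both sides were optimised at B3LYP-D3(BJ)/def2-SVP in the gas phase; each other level here is a single point on those structures. At the saddle point, the reacting atoms form a ring of six atoms, and the arrangement is endo. How high is the barrier of this step, and how far does the number differ from one level to another? Unless something else is named, an energy here is an electronic energy at B3LYP-D3(BJ)/def2-SVP in the gas phase and a barrier is counted from the separated molecules.

The first single point keeps the basis set. Set against B3LYP-D3(BJ)/def2-SVP, B3LYP/def2-SVP//B3LYP-D3(BJ)/def2-SVP raises the barrier, counted from the separated molecules, by 7.9 kcal/mol; both barriers are in electronic energy in the gas phase. The second pairs the same functional with another basis set. Set against B3LYP-D3(BJ)/def2-SVP, B3LYP-D3(BJ)/def2-TZVP//B3LYP-D3(BJ)/def2-SVP raises the barrier, counted from the separated molecules, by 3.1 kcal/mol; both barriers are in electronic energy in the gas phase. The third stays on that basis set and changes the functional. Set against B3LYP-D3(BJ)/def2-SVP, PBE0-D3(BJ)/def2-TZVP//B3LYP-D3(BJ)/def2-SVP moves the barrier, counted from the separated molecules, by 0.5 kcal/mol: the two values count as about the same; both barriers are in electronic energy in the gas phase. The fourth and fifth share a third basis set, each with a functional of its own. Set against B3LYP-D3(BJ)/def2-SVP, M06-2X/6-311+G(d,p)//B3LYP-D3(BJ)/def2-SVP raises the barrier, counted from the separated molecules, by 4.7 kcal/mol; both barriers are in electronic energy in the gas phase. Set against B3LYP-D3(BJ)/def2-SVP, ωB97X-D/6-311+G(d,p)//B3LYP-D3(BJ)/def2-SVP raises the barrier, counted from the separated molecules, by 4.1 kcal/mol; both barriers are in electronic energy in the gas phase.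

Now the barriers themselves, in the same order. The calculation gives a barrier of 17.3 kcal/mol above the separated molecules, in electronic energy at B3LYP-D3(BJ)/def2-SVP in the gas phase. Next stands a barrier of 25.2 kcal/mol above the separated molecules, in electronic energy at B3LYP/def2-SVP//B3LYP-D3(BJ)/def2-SVP in the gas phase. Then comes a barrier of 20.4 kcal/mol above the separated molecules, in electronic energy at B3LYP-D3(BJ)/def2-TZVP//B3LYP-D3(BJ)/def2-SVP in the gas phase. The third single point yields a barrier of 17.8 kcal/mol above the separated molecules, in electronic energy at PBE0-D3(BJ)/def2-TZVP//B3LYP-D3(BJ)/def2-SVP in the gas phase. The fourth yields a barrier of 22.0 kcal/mol above the separated molecules, in electronic energy at M06-2X/6-311+G(d,p)//B3LYP-D3(BJ)/def2-SVP in the gas phase. The fifth yields a barrier of 21.4 kcal/mol above the separated molecules, in electronic energy at ωB97X-D/6-311+G(d,p)//B3LYP-D3(BJ)/def2-SVP in the gas phase.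

And the reaction energy of the step, at each of these levels? The step comes out with a -31.6 kcal/mol reaction energy between the separate, relaxed molecules of the two sides, in electronic energy at B3LYP-D3(BJ)/def2-SVP in the gas phase. Next stands a -25.8 kcal/mol reaction energy between the separate, relaxed molecules of the two sides, in electronic energy at B3LYP/def2-SVP//B3LYP-D3(BJ)/def2-SVP in the gas phase. Then comes a -24.6 kcal/mol reaction energy between the separate, relaxed molecules of the two sides, in electronic energy at B3LYP-D3(BJ)/def2-TZVP//B3LYP-D3(BJ)/def2-SVP in the gas phase. The third single point yields a -34.4 kcal/mol reaction energy between the separate, relaxed molecules of the two sides, in electronic energy at PBE0-D3(BJ)/def2-TZVP//B3LYP-D3(BJ)/def2-SVP in the gas phase. The fourth yields a -32.2 kcal/mol reaction energy between the separate, relaxed molecules of the two sides, in electronic energy at M06-2X/6-311+G(d,p)//B3LYP-D3(BJ)/def2-SVP in the gas phase. The fifth yields a -31.7 kcal/mol reaction energy between the separate, relaxed molecules of the two sides, in electronic energy at ωB97X-D/6-311+G(d,p)//B3LYP-D3(BJ)/def2-SVP in the gas phase.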